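Notes to self on the ring closure `FC(F)(F)[C:2](/[CH:9]=[CH:5]\[CH:6]=[CH2:3])=[CH2:8]>>FC(F)(F)[C:2]1=[CH:9][CH:5]=[CH:6][CH2:3][CH2:8]1`. What the forecaster could see: the two drawn structures, the atom labels, the set of bonds that change, and the method that was asked about. What it could not see: any energy, any distance, any bond order of the calculation.

Reading the drawing myself. The reactant `[CH2:3]=[CH:6]/[CH:5]=[CH:9]\[C:2](=[CH2:8])C(F)(F)F` is an open chain of six carbons that runs C8, C2, C9, C5, C6, C3. The trifluoromethyl group stands on C2. Both chain ends, C8 and C3, are methylene carbons. In the product `FC(F)(F)[C:2]1=[CH:9][CH:5]=[CH:6][CH2:3][CH2:8]1` the chain has become a six-membered ring. C3-C8 forms as the new bond. C2-C8 drops to a single bond, and so do C3-C6 and C5-C9. C9-C2 rises to a double bond, and C6-C5 rises to a double bond as well. The middle double bond is drawn cis, so the two ends lie on the same side of it.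

Now the forecast. The forecaster reasoned that the cis middle bond would let the two ends meet directly, with no isomerisation needed beforehand. It reasoned that the six electrons would spread over the whole ring before sigma bonding develops, so the ends should still stand apart at the saddle point. For the barrier, the forecaster thought of the unsubstituted parent triene as the reference. It expected the pull of the trifluoromethyl group to matter only slightly, since it judged closures of this kind to be not very polar. It thought that a slight polarisation of C8 might help the saddle point, and that the inward pivot of C8 might cost something. The forecaster expected these two effects to cancel, which should leave the barrier close to the parent's or somewhat under it. As to the look of the saddle point, the forecaster pictured the bond reorganisation as about midway, with the pi bonds expected to be partly shifted.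

On to the computed results, geometry first. The optimised saddle point carries a single imaginary frequency of 540i cm-1. It has C3-C8 measuring 2.26 Å at the transition state, and for comparison the closed ring shows C3-C8 measuring 1.53 Å at the product end of the path. On that distance, the blind forecast of 2.22 Å for C3-C8 at the transition state is 0.04 Å shorter than the calculated value and counts as a hit.

A convention before the bond orders: charges are IAO charges and bond orders are Wiberg bond orders in the IAO basis, at B3LYP-D3(BJ)/def2-SVP. The new bond appears as C3-C8 with a bond order of 0.42 at the transition state, and C3-C8 has made 41% of its change in bond order. Three bonds of the chain come out as C3-C6 with a bond order of 1.49, C5-C9 with a bond order of 1.45 and C2-C8 with a bond order of 1.45. The remaining two stand as C6-C5 with a bond order of 1.42 and C9-C2 with a bond order of 1.37. Along the path the bonds change in one stage. Regarding where the saddle point lies on the path, the blind forecast that the transition state would be central holds: this is a central transition state.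

Charges on the two ends, for my own reference. One end is C3 with a charge of -0.27 e at the reactant end of the path, then C3 with a charge of -0.27 e at the transition state. The other end is C8 with a charge of -0.25 e at the reactant end of the path, then C8 with a charge of -0.26 e at the transition state.

Energies come next. The convention for them: barriers are counted from the minimum at the reactant end of the path; unless something else is named they are given in electronic energy, in the gas phase, at M06-2X/def2-TZVP//B3LYP-D3(BJ)/def2-SVP. The calculation finds a reaction energy in electronic energy between the minima at the two ends of the path at M06-2X/def2-TZVP//B3LYP-D3(BJ)/def2-SVP in the gas phase that comes to -26.6 kcal/mol. For a continuum check, going from the gas phase to a conductor-like polarizable continuum model of toluene at B3LYP-D3(BJ)/def2-SVP, in electronic energy, moves the barrier, counted from the reactant at its lowest located minimum, by 0.2 kcal/mol, which counts as about the same. With a second functional the closure has a barrier in electronic energy above the minimum at the reactant end of the path at B3LYP-D3(BJ)/def2-TZVP//B3LYP-D3(BJ)/def2-SVP in the gas phase that comes to 20.0 kcal/mol. The reference climb is a barrier in electronic energy above the minimum at the reactant end of the path at M06-2X/def2-TZVP//B3LYP-D3(BJ)/def2-SVP in the gas phase that comes to 23.3 kcal/mol. The blind forecast of 29.0 kcal/mol for the barrier in electronic energy above the minimum at the reactant end of the path at M06-2X/def2-TZVP//B3LYP-D3(BJ)/def2-SVP in the gas phase lies 5.7 kcal/mol over the calculated value.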